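`F[C:1]Cl.C[SiH:3](C)c1ccccc1Cl`

Two small molecules meet in this case. C1 bears one fluorine and one chlorine, and these two atoms are its only substituents. Si3 bears two methyl groups, H3 and an aryl ring, and that ring carries a chlorine on the carbon next to the one attached to Si3. The reaction as drawn is `F[C:1]Cl.C[SiH:3](C)c1ccccc1Cl>>C[Si:3](C)(c1ccccc1Cl)[C@@H:1](F)Cl`. Comparing the two sides, C1-Si3 forms, C1-H3 forms and Si3-H3 breaks, and C1 ends with four substituents.

The step drawn here, read from left to right, is an insertion of a singlet carbene into the Si-H bond of a hydrosilane.

How high is the barrier of this step? From which starting point is it counted, and how far does the figure move when the same geometries are taken to another level? One saddle point stands behind every answer, and the convention has to be named before any figure. Unless something else is named, barriers are counted from the separated molecules and given in electronic energy, in the gas phase, at ωB97M-V/def2-TZVP//B3LYP-D3(BJ)/def2-SVP.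

For this step the calculation gives a barrier that comes to 5.0 kcal/mol above the separated molecules, in electronic energy at ωB97M-V/def2-TZVP//B3LYP-D3(BJ)/def2-SVP in the gas phase. The two partners also meet in a minimum at the reactant end of the path, and this complex is a starting point of its own. From there the same saddle point carries a barrier that comes to 9.8 kcal/mol above the complex of the two partners, in electronic energy at ωB97M-V/def2-TZVP//B3LYP-D3(BJ)/def2-SVP in the gas phase. Counted from the complex of the two partners the barrier in electronic energy at B3LYP-D3(BJ)/def2-SVP in the gas phase is 6.8 kcal/mol higher than counted from the separated molecules. The depth of the complex is no sharp number here: in a double-zeta basis close partners borrow each other's basis functions, and that lowers both the complex and the transition state by a few kcal/mol against the separated molecules.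

The second question concerns the level of theory. The structures now stay as they are, and only the electronic energy is evaluated anew. With the saddle point and the minima on both sides kept as optimised at B3LYP-D3(BJ)/def2-SVP, the barrier in electronic energy above the separated molecules in the gas phase comes to 2.6 kcal/mol at B3LYP-D3(BJ)/def2-SVP, 3.3 kcal/mol at B3LYP-D3(BJ)/6-31G(d), 3.9 kcal/mol at B3LYP-D3(BJ)/def2-TZVP, 4.2 kcal/mol at M06-2X/def2-TZVP and 5.0 kcal/mol at ωB97M-V/def2-TZVP. Three comparisons against the level of the geometries remain. The first stays with the same functional: from B3LYP-D3(BJ)/def2-SVP to B3LYP-D3(BJ)/6-31G(d)//B3LYP-D3(BJ)/def2-SVP the barrier, counted from the separated molecules, moves by 0.7 kcal/mol: the two values count as about the same; both barriers are in electronic energy in the gas phase. The second keeps that functional too: from B3LYP-D3(BJ)/def2-SVP to B3LYP-D3(BJ)/def2-TZVP//B3LYP-D3(BJ)/def2-SVP the barrier, counted from the separated molecules, rises by 1.3 kcal/mol; both barriers are in electronic energy in the gas phase. The third changes the functional: from B3LYP-D3(BJ)/def2-SVP to M06-2X/def2-TZVP//B3LYP-D3(BJ)/def2-SVP the barrier, counted from the separated molecules, rises by 1.6 kcal/mol; both barriers are in electronic energy in the gas phase.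

Where does the step lead? In the product `C[Si:3](C)(c1ccccc1Cl)[C@@H:1](F)Cl`, C1 carries Si3, the former H3, the fluorine and the chlorine. The step has a -68.3 kcal/mol reaction energy between the minima at the two ends of the path, in electronic energy at B3LYP-D3(BJ)/def2-SVP in the gas phase. The path shows a -67.4 kcal/mol reaction energy between the minima at the two ends of the path, in electronic energy at ωB97M-V/def2-TZVP//B3LYP-D3(BJ)/def2-SVP in the gas phase.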